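A: Start from the drawing of `CC(C)(C)[C@H:9]1[CH:8]=[CH:4][CH2:6][O:5][C:3]1=O`. It is a six-membered ring. C9 bears the tert-butyl group and sits between the carbonyl carbon C3 and the alkene carbon C8. C6 is a methylene group joined to the alkene carbon C4 and to the ring oxygen O5.

B: Which bonds must go?

A: C9-C3 breaks and C6-O5 breaks. C9-C8 rises to a double bond, C4-C6 rises to a double bond, and C8-C4 drops to a single bond. O5-C3 rises to a double bond. The products are the diene `C=C/C=C\C(C)(C)C` and `O=C=O`.

B: What would one say about the height without a computer?

A: The forecaster reasoned that two sigma bonds must be given up while the new carbonyl pi bond of the leaving fragment should arrive only towards the end. It thought the tert-butyl group should ease the cleavage at C9 a little. For the reaction energy, the forecaster argued that the two sigma bonds given up would be roughly repaid by a new carbon-carbon pi bond and the pi bond of the leaving fragment. It expected extra gain from the conjugation of the diene and from opening the ring, so the step should release energy.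

B: Then the convention, please.

A: Here barriers are counted from the reactant at its lowest located minimum; unless something else is named they are given in electronic energy, in the gas phase, at ωB97M-V/def2-TZVP//B3LYP-D3(BJ)/def2-SVP. For this saddle point the calculation finds a barrier in electronic energy above the reactant at its lowest located minimum at ωB97M-V/def2-TZVP//B3LYP-D3(BJ)/def2-SVP in the gas phase that comes to 55.7 kcal/mol.

B: And the forecast?

A: On the height, the blind forecast of 36.0 kcal/mol for the barrier in electronic energy above the reactant at its lowest located minimum at ωB97M-V/def2-TZVP//B3LYP-D3(BJ)/def2-SVP in the gas phase lies 19.7 kcal/mol under the calculated value. The blind forecast of -12.0 kcal/mol for the reaction energy in electronic energy between the separate, relaxed molecules of the two sides at ωB97M-V/def2-TZVP//B3LYP-D3(BJ)/def2-SVP in the gas phase lies 16.3 kcal/mol under the calculated value.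

B: That was bare electronic energy. What comes next?

A: Zero-point energy is the vibrational energy that a molecule keeps even in its lowest vibrational state. Adding it, going from electronic energy to electronic energy with zero-point energy at B3LYP-D3(BJ)/def2-SVP in the gas phase lowers the barrier, counted from the reactant at its lowest located minimum, by 2.4 kcal/mol.

B: Enthalpy?

A: The thermal terms lead to a barrier in enthalpy above the reactant at its lowest located minimum at ωB97M-V/def2-TZVP//B3LYP-D3(BJ)/def2-SVP in the gas phase that comes to 53.4 kcal/mol.

B: And free energy, harmonic throughout?

A: That is a barrier in free energy (harmonic, 1 atm) above the reactant at its lowest located minimum at ωB97M-V/def2-TZVP//B3LYP-D3(BJ)/def2-SVP in the gas phase that comes to 53.4 kcal/mol.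

B: With the low modes treated separately?

A: The result is a barrier in free energy (low modes after Grimme, 1 atm) above the reactant at its lowest located minimum at ωB97M-V/def2-TZVP//B3LYP-D3(BJ)/def2-SVP in the gas phase that comes to 53.3 kcal/mol.

B: And the other standard state?

A: There one has a barrier in free energy (low modes after Grimme, 1 M) above the reactant at its lowest located minimum at ωB97M-V/def2-TZVP//B3LYP-D3(BJ)/def2-SVP in the gas phase that comes to 53.3 kcal/mol.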